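Question: how does the pyrone join the alkyne, bond by bond, and how high is the barrier on the way? The step as drawn is `O=c1o[cH:3][c:8](C(F)(F)F)[cH:7][cH:2]1.CN(C)C(=O)[C:5]#[CH:1]>>CN(C)C(=O)[C:5]1=[CH:1][C@@H:2]2C(=O)O[C@H:3]1[C:8](C(F)(F)F)=[CH:7]2`. The pyrone ring carries the lactone carbonyl group beside C2 and the ring oxygen on C3. C8 stands next to C3 and bears the trifluoromethyl group, and C7, with its hydrogen, links C8 to C2. On the alkyne, C5 bears the dimethylamide group and C1 is the terminal carbon with its hydrogen. Two bonds form, C2-C1 and C3-C5. In the drawn product the lactone carbonyl group and the ring oxygen bridge C2 and C3, C7-C8 is a double bond, and C1-C5 is a double bond in place of the triple bond. The step drawn here, read from left to right, is a Diels-Alder reaction of a 2-pyrone with an alkyne.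

From the structures one would expect the ring oxygen to push electron density along the chain toward C2. The forecaster reasoned that C2 would be the more electron-rich terminus and that C3 would be electron-poor. It reasoned that the amide carbonyl would make C1 the electrophilic end of the alkyne. The forecaster concluded that C2-C1 would be the natural pairing, and that it would change before C3-C5. It thought the trifluoromethyl group on C8 would drain the diene and reinforce that same bias. The forecaster judged that neither partner would be polarized strongly enough to stabilize an open intermediate, and it expected a path in one stage. The forecaster argued that both partners would be electron-poor and that an alkyne would be a poor partner, and it expected both to weigh on the barrier. The forecaster expected a transition state at a central point of the path.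

Now to the path. Barriers are counted from the complex of the two partners; unless something else is named they are given in electronic energy, in the gas phase, at B3LYP-D3(BJ)/def2-SVP. By bond order is meant the Wiberg bond order in the IAO basis, by charge the IAO charge. Where does the transition state lie? The transition state comes at 42% of the stretch of the path in which the bonds change. The contacts to read at this point are C2-C1 and C3-C5: at 42% of the stretch of the path in which the bonds change the electronic energy at B3LYP-D3(BJ)/def2-SVP in the gas phase is 25.4 kcal/mol above the complex of the two partners, with C2-C1 at 2.19 Å (bond order 0.35), C3-C5 at 2.22 Å (0.32). The blind forecast that the transition state would be central does not hold: judged by how far the bond changes have come at the transition state, 34% on average (under 40% early, over 60% late), the transition state is early; the per cent of the stretch says where it lies on the way, which is another measure.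

How high is the climb? The calculation gives a 27.0 kcal/mol barrier in electronic energy above the complex of the two partners at ωB97M-V/def2-TZVP//B3LYP-D3(BJ)/def2-SVP in the gas phase. The path itself carries a 25.4 kcal/mol barrier in electronic energy above the complex of the two partners at B3LYP-D3(BJ)/def2-SVP in the gas phase. The blind forecast of 24.0 kcal/mol for the barrier in electronic energy above the complex of the two partners at B3LYP-D3(BJ)/def2-SVP in the gas phase came out 1.4 kcal/mol too low, which counts as a hit.

Do C2-C1 and C3-C5 change one after the other or together? The blind forecast that C2-C1 would change before C3-C5 along the path does not hold: along the path C2-C1 and C3-C5 change together. At the transition state, C2-C1 and C3-C5 are about equally far along. In the numbers, C2-C1 reaches half of its change at 52% of the stretch of the path in which the bonds change, and C3-C5 reaches half of its change at 54% of that stretch. On the shape of the path, the blind forecast that the path would run in one stage holds: along the path the bonds change in one stage.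

Then the atoms to look at are again C1, C2, C3 and C5: at 97% of the stretch of the path in which the bonds change the electronic energy at B3LYP-D3(BJ)/def2-SVP in the gas phase is 15.4 kcal/mol below the complex of the two partners, with C2-C1 at 1.63 Å (bond order 0.92), C3-C5 at 1.60 Å (0.92). At 97% of that stretch the path is not yet at its end: the energy there lies 13.7 kcal/mol above the minimum at the product end of the path. The calculation finds a reaction energy in electronic energy between the minima at the two ends of the path at B3LYP-D3(BJ)/def2-SVP in the gas phase that comes to -29.1 kcal/mol.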